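I begin with the drawing. The step is `FC(F)(F)[C:8](=[CH2:5])/[CH:6]=[CH:4]/CCC/[CH:2]=[CH:3]/F>>FC(F)(F)[C:8]1=[CH:6][C@H:4]2CCC[C@H:2]2[C@H:3](F)[CH2:5]1`. A trifluoromethyl group sits on C8. C8 also carries the methylene end C5 and is joined to C6. C6 is double-bonded to C4, and each of the two carries one hydrogen. A chain of three carbons links C4 to C2. C2 is double-bonded to C3. C3 carries the fluorine, so the fluorine sits right on a reacting atom.

The step drawn here, read from left to right, is an intramolecular Diels-Alder reaction.

I commit to the bookkeeping. Two bonds must form: C5-C3 and C4-C2. C8-C6 rises to a double bond. C5-C8 drops to a single bond. C6-C4 drops to a single bond, and so does C3-C2. The drawn product has a five-membered ring sharing two atoms with a six-membered ring.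

Now the expectations, all of them a forecaster's. The forecaster reasoned that the trifluoromethyl group would pull electron density from the four-carbon unit. It judged the fluorine-bearing alkene to be neither a strong acceptor nor a good donor. The forecaster expected a barrier somewhat above that of an unactivated parent reaction. The forecaster reasoned that the short chain would constrain C4-C2 and bring that bond on ahead of C5-C3. It expected C5-C3 to lag at the fluorine-bearing carbon. The forecaster pictured both bonds forming in a single stage. It expected a central transition state.

I move to the path. Unless the sentence names something else, read every energy as electronic energy at B3LYP-D3(BJ)/def2-SVP in the gas phase and every barrier as measured from the minimum at the reactant end of the path. Bond orders are Wiberg bond orders in the IAO basis.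

I watch C5-C3 and C4-C2 on the climb. At 26% of the stretch of the path in which the bonds change, the electronic energy at B3LYP-D3(BJ)/def2-SVP in the gas phase is 17.7 kcal/mol above the minimum at the reactant end of the path, with C5-C3 at 2.36 Å (bond order 0.17), C4-C2 at 2.48 Å (0.14).

Where does the transition state lie? The transition state comes at 43% of the stretch of the path in which the bonds change. The blind forecast that the transition state would be central does not hold: judged by how far the bond changes have come at the transition state, 35% on average (under 40% early, over 60% late), the transition state is early; the per cent of the stretch says where it lies on the way, which is another measure.

How high is the climb? Computed, it comes out as a 26.2 kcal/mol barrier in electronic energy above the minimum at the reactant end of the path at ωB97M-V/def2-TZVP//B3LYP-D3(BJ)/def2-SVP in the gas phase. Right beside it stands a 21.1 kcal/mol barrier in electronic energy above the minimum at the reactant end of the path at B3LYP-D3(BJ)/def2-SVP in the gas phase. The blind forecast of 27.0 kcal/mol for the barrier in electronic energy above the minimum at the reactant end of the path at B3LYP-D3(BJ)/def2-SVP in the gas phase lies 5.9 kcal/mol over the calculated value.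

As for the sequence, the blind forecast that C4-C2 would change before C5-C3 along the path has the numbers leaning against it: they put C5-C3 ahead, though not by enough on every measure for a firm call. The forecast that the path would run in one stage holds: along the path the bonds change in one stage.

Then I look again at C5-C3 and C4-C2. At 96% of the stretch of the path in which the bonds change, the electronic energy at B3LYP-D3(BJ)/def2-SVP in the gas phase is 20.8 kcal/mol below the minimum at the reactant end of the path, with C5-C3 at 1.59 Å (bond order 0.96), C4-C2 at 1.79 Å (0.89). The point at 96% of that stretch is not the path's end: its energy stands 20.7 kcal/mol above the minimum at the product end of the path. The calculation gives a -41.5 kcal/mol reaction energy in electronic energy between the minima at the two ends of the path at B3LYP-D3(BJ)/def2-SVP in the gas phase.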